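In `Cl[C:1]([CH:3]=[CH2:8])=[CH2:7].C/[N:9]=[CH:4]/C1CC1>>C[N:9]1[CH2:7][C:1](Cl)=[CH:3][CH2:8][C@H:4]1C1CC1` the bonds that have to be made are C8-C4 and C7-N9. Nothing is drawn as breaking outright. Instead C1-C7 drops to a single bond, C8-C3 drops to a single bond, C4-N9 drops to a single bond, and C3-C1 rises to a double bond. C7 is joined to C1, C1 to C3 and C3 to C8: the imine `C/[N:9]=[CH:4]/C1CC1` bridges the two ends of the diene `C=CC(=C)Cl` through N9 and C4, and a ring of six atoms closes.

All four members share this change, and in each of them the reacting atoms form a ring of six atoms at the transition state. What, then, has to be known about the differences, and how close to the reacting atoms do they sit? The imine stays the same throughout. Only the group on C1 varies, from the diene already drawn to `[CH2:8]=[CH:3][C:1](=[CH2:7])F`, `[CH2:8]=[CH:3][C:1](=[CH2:7])OC` and `[CH2:8]=[CH:3][C:1](=[CH2:7])C(F)(F)F`. C1 gains no new bond of its own, yet it is bonded directly to C7, which does, and to C3, the neighbour of C8. Sorted by the atom that meets C1, the chloro and fluoro members form a pair with a halogen atom there, the methoxy member has an oxygen atom, and the trifluoromethyl member has a carbon atom.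

A careful reader asks for the cost of reaching the transition state prior to any comparison, and that requires a convention. Energies are given in electronic energy at ωB97M-V/def2-TZVP//B3LYP-D3(BJ)/def2-SVP in the gas phase and a barrier is counted from the separated molecules, unless something else is named. For the four dienes with the imine, the climb comes out in rising order of the barrier in electronic energy above the separated molecules at ωB97M-V/def2-TZVP//B3LYP-D3(BJ)/def2-SVP in the gas phase: the trifluoromethyl member, 17.9 kcal/mol; the chloro member, 24.4 kcal/mol; the fluoro member, 27.9 kcal/mol; the methoxy member, 30.6 kcal/mol. Its spread is a range of 12.7 kcal/mol between the lowest and the highest value of the barrier in electronic energy above the separated molecules at ωB97M-V/def2-TZVP//B3LYP-D3(BJ)/def2-SVP in the gas phase in the series. A sceptic wants a second reading of that spread, and the calculation offers a range of 12.4 kcal/mol between the lowest and the highest value of the barrier in electronic energy above the separated molecules at B3LYP-D3(BJ)/def2-SVP in the gas phase in the series.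

Which other quantity changes with those barriers? One point on the path is only one point, and the product side has an energy of its own. Between the two sides of the reaction, the calculation has, in rising order of the reaction energy in electronic energy between the separate, relaxed molecules of the two sides at ωB97M-V/def2-TZVP//B3LYP-D3(BJ)/def2-SVP in the gas phase: the trifluoromethyl member, -36.1 kcal/mol; the chloro member, -33.8 kcal/mol; the fluoro member, -32.1 kcal/mol, and the methoxy member, -31.7 kcal/mol, about the same. Does the reaction energy go along with the barrier here? Among the four members, in every pair that differs in both, the lower barrier in electronic energy above the separated molecules at ωB97M-V/def2-TZVP//B3LYP-D3(BJ)/def2-SVP in the gas phase goes with the lower reaction energy between the separate, relaxed molecules of the two sides; in one further pair the barrier differs though the reaction energy does not.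

Bond orders are the next measure to examine. Here, by bond order is meant the Wiberg bond order in the IAO basis, at B3LYP-D3(BJ)/def2-SVP. How far have the new bonds come at each transition state, and where on the path does each transition state stand? The two forming bonds have made 37% of their change in bond order on average at the transition state of the chloro member, and the transition state of the chloro member is early. The two forming bonds have made 39% of their change in bond order on average at the transition state of the fluoro member; the transition state of the fluoro member is early. The two forming bonds have made 42% of their change in bond order on average at the transition state of the methoxy member, and the transition state of the methoxy member is central. The two forming bonds have made 35% of their change in bond order on average at the transition state of the trifluoromethyl member; the transition state of the trifluoromethyl member is early.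

An average can hide an uneven pair, and so the sceptic has to ask how evenly the two bonds share the change. The computed structures answer with one figure for each member: in rising order of the synchronicity at the transition state: the trifluoromethyl member, 0.35; the chloro member, 0.50; the fluoro member, 0.60; the methoxy member, 0.86. Which of the two new bonds has come further? C7-N9 is further along than C8-C4 at the transition state of the chloro member, and at the transition state of the fluoro member, C7-N9 is further along than C8-C4. Likewise, at the transition state of the trifluoromethyl member, C8-C4 is less advanced than C7-N9.

Distances can be checked one bond at a time, and they are the plainest thing to read from an optimised structure. What does the carbon-nitrogen bond under construction span in each member? The optimised structures have C7-N9 measuring 1.81 Å at the transition state of the chloro member and C7-N9 measuring 1.83 Å at the transition state of the fluoro member. The two remaining members show C7-N9 measuring 1.97 Å at the transition state of the methoxy member and C7-N9 measuring 1.79 Å at the transition state of the trifluoromethyl member. And the C7-N9 distance at the transition state? Among the four members, in every pair that differs in both, the lower barrier in electronic energy above the separated molecules at ωB97M-V/def2-TZVP//B3LYP-D3(BJ)/def2-SVP in the gas phase goes with the shorter C7-N9 distance at the transition state; in two further pairs the barrier differs though that distance does not. The other new bond still needs its distance. For that carbon-carbon bond, in rising order of the length of C8-C4 at the transition state: the methoxy member, 2.27 Å; the fluoro member, 2.59 Å; the chloro member, 2.72 Å; the trifluoromethyl member, 2.93 Å. And the C8-C4 distance at the transition state? Among the four members, the C8-C4 distance at the transition state shrinks as the barrier in electronic energy above the separated molecules at ωB97M-V/def2-TZVP//B3LYP-D3(BJ)/def2-SVP in the gas phase rises.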